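I start with the drawing: `COc1cccc[n:7]1.C1CC1[C:1](=[O:6])[O:3][OH:8]>>COc1cccc[n+:7]1[O-:8].C1CC1[C:1]([OH:6])=[O:3]`. A methoxy group sits on the ring carbon next to N7. The cyclopropyl ring sits on C1. O6 is the carbonyl oxygen on C1. O3 links C1 to O8, and O8 carries H8.

Now the bonds. N7-O8 forms and H8-O6 forms. O8-H8 breaks and O8-O3 breaks. C1-O6 drops to a single bond, and O3-C1 rises to a double bond.

As drawn, from left to right, this step is an oxidation of a pyridine at nitrogen to its N-oxide by a peracid.

What would someone predict from the structures alone? The forecaster reasoned that the methoxy group should reduce the availability of the lone pair on N7. It reasoned that the cyclopropyl group should make the peracid slightly less electrophilic. Both effects were expected to push the barrier up a little. The forecaster argued that the proton relay should keep charge separation small in the gas phase. It concluded that the barrier should stay moderate.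

The forecaster reasoned that the step would trade the weak O8-O3 bond for a strong N7-O8 bond. It expected a strongly downhill step. It reasoned that the adjacent methoxy group should trim that gain somewhat.

I need a number now. Unless something else is named, barriers are counted from the separated molecules and given in electronic energy, in the gas phase, at ωB97M-V/def2-TZVP//B3LYP-D3(BJ)/def2-SVP. The calculation gives a barrier of 25.7 kcal/mol at ωB97M-V/def2-TZVP//B3LYP-D3(BJ)/def2-SVP in the gas phase, in electronic energy, above the separated molecules. The blind forecast of 18.0 kcal/mol for the barrier in electronic energy above the separated molecules at ωB97M-V/def2-TZVP//B3LYP-D3(BJ)/def2-SVP in the gas phase lies 7.7 kcal/mol under the calculated value.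

Where else can I count from? The complex of the two partners is a second zero. From that complex I get a barrier of 34.2 kcal/mol at ωB97M-V/def2-TZVP//B3LYP-D3(BJ)/def2-SVP in the gas phase, in electronic energy, above the complex of the two partners. Counted from the complex of the two partners the barrier in electronic energy at B3LYP-D3(BJ)/def2-SVP in the gas phase is 14.0 kcal/mol higher than counted from the separated molecules. Keep basis-set superposition in mind: with a double-zeta basis, partners that sit close use each other's basis functions, so the complex and the saddle point both come out a few kcal/mol too low relative to the separated molecules.

Next I keep the structures and change the method. Keeping the structures of the saddle point and of the minima on both sides as B3LYP-D3(BJ)/def2-SVP gave them, the barrier in electronic energy above the separated molecules in the gas phase is 13.2 kcal/mol at B3LYP-D3(BJ)/def2-SVP, 17.6 kcal/mol at B3LYP/6-31G(d), 29.3 kcal/mol at M06-2X/def2-TZVP, 21.0 kcal/mol at PBE0-D3(BJ)/def2-TZVP and 25.7 kcal/mol at ωB97M-V/def2-TZVP. I take the shifts one at a time. From B3LYP-D3(BJ)/def2-SVP to B3LYP/6-31G(d)//B3LYP-D3(BJ)/def2-SVP the barrier, counted from the separated molecules, rises by 4.4 kcal/mol; both barriers are in electronic energy in the gas phase. Then, from B3LYP-D3(BJ)/def2-SVP to PBE0-D3(BJ)/def2-TZVP//B3LYP-D3(BJ)/def2-SVP the barrier, counted from the separated molecules, rises by 7.8 kcal/mol; both barriers are in electronic energy in the gas phase. And finally, from B3LYP-D3(BJ)/def2-SVP to M06-2X/def2-TZVP//B3LYP-D3(BJ)/def2-SVP the barrier, counted from the separated molecules, rises by 16.1 kcal/mol; both barriers are in electronic energy in the gas phase.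

Now I add a continuum around the molecules. Going from the gas phase to a conductor-like polarizable continuum model of acetonitrile at B3LYP-D3(BJ)/def2-SVP, in electronic energy, lowers the barrier, counted from the separated molecules, by 2.7 kcal/mol. I switch the model. Going from the gas phase to the SMD (solvation model based on density) continuum model of acetonitrile at B3LYP-D3(BJ)/def2-SVP, in electronic energy, lowers the barrier, counted from the separated molecules, by 1.1 kcal/mol. I change the medium. Going from the gas phase to a conductor-like polarizable continuum model of toluene at B3LYP-D3(BJ)/def2-SVP, in electronic energy, lowers the barrier, counted from the separated molecules, by 1.3 kcal/mol. One case remains. Going from the gas phase to the SMD (solvation model based on density) continuum model of toluene at B3LYP-D3(BJ)/def2-SVP, in electronic energy, moves the barrier, counted from the separated molecules, by 0.4 kcal/mol: the two values count as about the same.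

Where does the step lead? The path has a -18.8 kcal/mol reaction energy at ωB97M-V/def2-TZVP//B3LYP-D3(BJ)/def2-SVP in the gas phase, in electronic energy, between the minima at the two ends of the path. It also has a -21.5 kcal/mol reaction energy at B3LYP-D3(BJ)/def2-SVP in the gas phase, in electronic energy, between the minima at the two ends of the path. The step has a -12.2 kcal/mol reaction energy at ωB97M-V/def2-TZVP//B3LYP-D3(BJ)/def2-SVP in the gas phase, in electronic energy, between the separate, relaxed molecules of the two sides. The blind forecast of -45.0 kcal/mol for the reaction energy in electronic energy between the separate, relaxed molecules of the two sides at ωB97M-V/def2-TZVP//B3LYP-D3(BJ)/def2-SVP in the gas phase lies 32.8 kcal/mol under the calculated value.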